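Notes to self. Start with the ring in which the bonds change: at the saddle point of `c1ccc([N+:8](=[CH2:4])[O-:1])cc1.N#CC[C:5]#[CH:7]>>N#CC[C:5]1=[CH:7][O:1][N:8](c2ccccc2)[CH2:4]1` the reacting atoms form a ring of five atoms, O1, N8, C4, C5 and C7.

As drawn, from left to right, this step is a 1,3-dipolar cycloaddition of a nitrone to an alkyne.

Reading the left side: in `[CH2:4]=[N+:8]([O-:1])c1ccccc1` N8 carries the phenyl ring, a double bond to the methylene carbon C4 and the oxygen O1, with a formal positive charge on N8 and a formal negative charge on O1. In `[CH:7]#[C:5]CC#N` the triple bond C5-C7 ends in a hydrogen on C7, and C5 carries the cyanomethyl group. Two bonds form, C4-C5 and O1-C7. C4-N8 drops to a single bond, and C5-C7 is drawn as a double bond on the right. In `N#CC[C:5]1=[CH:7][O:1][N:8](c2ccccc2)[CH2:4]1` the same atoms make a five-membered ring, with the phenyl ring still on N8 and the cyanomethyl group still on C5.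

The saddle point and the minima on both sides were optimised at B3LYP-D3(BJ)/def2-SVP in the gas phase; every other level here is a single point on those structures. Open questions for later me: how high is the barrier at the geometry's own level, what does each other level give for it, what does the reaction energy come to, and how far does each barrier sit from the reference?

The setting, unless another is named: electronic energy, B3LYP-D3(BJ)/def2-SVP, the gas phase; a barrier is measured from the separated molecules. Barrier first. Level after level on the same structures (the saddle point and the minima on both sides, from B3LYP-D3(BJ)/def2-SVP), the barrier in electronic energy above the separated molecules in the gas phase reads 3.8 kcal/mol at B3LYP-D3(BJ)/def2-SVP, 10.5 kcal/mol at B3LYP/6-31G(d), 8.2 kcal/mol at B3LYP-D3(BJ)/def2-TZVP, 10.1 kcal/mol at M06-2X/def2-TZVP, 6.2 kcal/mol at PBE0-D3(BJ)/def2-TZVP and 9.1 kcal/mol at ωB97M-V/def2-TZVP.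

Now the other end of the path, the product against the reactants, in the same order of levels. The reference comes first, with a reaction energy between the separate, relaxed molecules of the two sides, in electronic energy at B3LYP-D3(BJ)/def2-SVP in the gas phase that comes to -56.8 kcal/mol. Next stand a reaction energy between the separate, relaxed molecules of the two sides, in electronic energy at B3LYP/6-31G(d)//B3LYP-D3(BJ)/def2-SVP in the gas phase that comes to -51.2 kcal/mol and a reaction energy between the separate, relaxed molecules of the two sides, in electronic energy at B3LYP-D3(BJ)/def2-TZVP//B3LYP-D3(BJ)/def2-SVP in the gas phase that comes to -48.7 kcal/mol. The remaining three are a reaction energy between the separate, relaxed molecules of the two sides, in electronic energy at M06-2X/def2-TZVP//B3LYP-D3(BJ)/def2-SVP in the gas phase that comes to -53.6 kcal/mol, a reaction energy between the separate, relaxed molecules of the two sides, in electronic energy at PBE0-D3(BJ)/def2-TZVP//B3LYP-D3(BJ)/def2-SVP in the gas phase that comes to -58.4 kcal/mol and a reaction energy between the separate, relaxed molecules of the two sides, in electronic energy at ωB97M-V/def2-TZVP//B3LYP-D3(BJ)/def2-SVP in the gas phase that comes to -55.2 kcal/mol.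

Last question for these notes: how far does each barrier sit from the reference, taken in the same order? Taking them one at a time, with B3LYP-D3(BJ)/def2-SVP as the reference, B3LYP/6-31G(d)//B3LYP-D3(BJ)/def2-SVP gives a barrier, counted from the separated molecules, that is 6.7 kcal/mol higher, in electronic energy in the gas phase. For the second single point, with B3LYP-D3(BJ)/def2-SVP as the reference, B3LYP-D3(BJ)/def2-TZVP//B3LYP-D3(BJ)/def2-SVP gives a barrier, counted from the separated molecules, that is 4.4 kcal/mol higher, in electronic energy in the gas phase. Third in the row, with B3LYP-D3(BJ)/def2-SVP as the reference, M06-2X/def2-TZVP//B3LYP-D3(BJ)/def2-SVP gives a barrier, counted from the separated molecules, that is 6.3 kcal/mol higher, in electronic energy in the gas phase. Fourth, with B3LYP-D3(BJ)/def2-SVP as the reference, PBE0-D3(BJ)/def2-TZVP//B3LYP-D3(BJ)/def2-SVP gives a barrier, counted from the separated molecules, that is 2.4 kcal/mol higher, in electronic energy in the gas phase. And fifth, with B3LYP-D3(BJ)/def2-SVP as the reference, ωB97M-V/def2-TZVP//B3LYP-D3(BJ)/def2-SVP gives a barrier, counted from the separated molecules, that is 5.3 kcal/mol higher, in electronic energy in the gas phase.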